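The structures as drawn are `C[CH2:8][OH:1].C[C@@H](Br)[CH:2]=[O:5]>>C[CH:8]=[O:1].C[C@@H](Br)[CH2:2][OH:5]`. In the alcohol, C8 carries a methyl group, a plain hydrogen, H8 and O1, and O1 carries H1. In the other molecule, C2 carries one hydrogen and is double bonded to O5, and the carbon next to C2 bears bromine and a methyl group. That carbon keeps its groups on both sides of the arrow.

Which bonds must change? Two bonds form, H8-C2 and H1-O5, and two break, H8-C8 and O1-H1. Both moving hydrogens leave the alcohol: H8 passes from carbon to carbon, H1 from oxygen to oxygen. C8-O1 rises to a double bond and C2-O5 drops to a single bond. The step drawn here, read from left to right, is an uncatalysed transfer of two hydrogens from an alcohol to a carbonyl group.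

Where do the structures come from? The saddle point and the minima on both sides were optimised at B3LYP-D3(BJ)/def2-SVP in gas phase; M06-2X/6-31G(d) and ωB97X-D/def2-TZVP are single points on those structures. Three questions are open. How high is the saddle point at each level? What reaction energy does each level give? How large is the shift from the geometry's own level to each of the others?

Now the barrier. Energies are given in electronic energy at B3LYP-D3(BJ)/def2-SVP in the gas phase and a barrier is counted from the separated molecules, unless something else is named. For these two molecules, the calculation arrives at a 17.1 kcal/mol barrier at B3LYP-D3(BJ)/def2-SVP in the gas phase, in electronic energy, above the separated molecules. The first single point on the same saddle point carries a 23.0 kcal/mol barrier at M06-2X/6-31G(d)//B3LYP-D3(BJ)/def2-SVP in the gas phase, in electronic energy, above the separated molecules. The second single point carries a 24.4 kcal/mol barrier at ωB97X-D/def2-TZVP//B3LYP-D3(BJ)/def2-SVP in the gas phase, in electronic energy, above the separated molecules.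

What separates the two ends of the step, the aldehyde and the reduced molecule included? The optimised structures give a -4.1 kcal/mol reaction energy at B3LYP-D3(BJ)/def2-SVP in the gas phase, in electronic energy, between the separate, relaxed molecules of the two sides. Beside it stands a -4.4 kcal/mol reaction energy at M06-2X/6-31G(d)//B3LYP-D3(BJ)/def2-SVP in the gas phase, in electronic energy, between the separate, relaxed molecules of the two sides. The third entry is a -3.8 kcal/mol reaction energy at ωB97X-D/def2-TZVP//B3LYP-D3(BJ)/def2-SVP in the gas phase, in electronic energy, between the separate, relaxed molecules of the two sides.

That leaves the shifts in the barrier, taken in the same order. For the first single point, from B3LYP-D3(BJ)/def2-SVP to M06-2X/6-31G(d)//B3LYP-D3(BJ)/def2-SVP the barrier, counted from the separated molecules, rises by 5.9 kcal/mol; both barriers are in electronic energy in the gas phase. For the second single point, from B3LYP-D3(BJ)/def2-SVP to ωB97X-D/def2-TZVP//B3LYP-D3(BJ)/def2-SVP the barrier, counted from the separated molecules, rises by 7.3 kcal/mol; both barriers are in electronic energy in the gas phase.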